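In `O=C(C(F)(F)F)[C:1]#[N+:4][S-:2].CC[C:7]#[C:9]C(=O)OC>>CC[c:7]1[s:2][n:4][c:1](C(=O)C(F)(F)F)[c:9]1C(=O)OC` two bonds have to be made, C1-C9 and S2-C7, and the triple bonds C1-N4 and C9-C7 each give up order while their atoms stay joined. The step drawn here, read from left to right, is a 1,3-dipolar cycloaddition of a nitrile sulfide to an alkyne. The nitrile sulfide `O=C([C:1]#[N+:4][S-:2])C(F)(F)F` is a three-atom chain of C1, N4 and S2. As drawn, C1 is joined to N4 by a triple bond, N4 carries the formal positive charge, and S2, at the end of the chain, carries the formal negative charge. On its other side C1 bears a trifluoroacetyl group, a ketone carbonyl whose carbon is also attached to a carbon with three fluorine atoms. The alkyne `CC[C:7]#[C:9]C(=O)OC` is internal: neither C7 nor C9 bears hydrogen. C7 carries an ethyl group, and C9 carries a methyl ester group through the ester's carbonyl carbon. The labels pair the ends: C1, the carbon end of the chain, meets C9, the ester-bearing alkyne carbon, and S2, the sulfur end, meets C7, the ethyl-bearing alkyne carbon. The product `CC[c:7]1[s:2][n:4][c:1](C(=O)C(F)(F)F)[c:9]1C(=O)OC` is a neutral isothiazole, a new five-membered ring of S2, N4, C1, C9 and C7, in which the formal charges are gone. Sulfur and nitrogen are neighbours in this ring, as they were in the chain, and the trifluoroacetyl, ester and ethyl groups now stand on its three carbons. The geometries come from B3LYP-D3(BJ)/def2-SVP; the barriers, electronic energies in the gas phase, count from the separated molecules. The barrier of this step: 11.6 kcal/mol at B3LYP/def2-SVP; 2.3 kcal/mol at B3LYP-D3(BJ)/def2-SVP; the move, -9.3 kcal/mol. Its class, 298 steps computed alike, has a median of -8.1 kcal/mol for that change, with eight of ten from -10.0 kcal/mol to -6.1 kcal/mol: this step lies inside that span. The barrier at B3LYP/def2-SVP with the class's median added came within 2.0 kcal/mol of the barrier at B3LYP-D3(BJ)/def2-SVP in eight of ten or more of these steps: allow for as much on a next step of the class. This step's own sum, 3.5 kcal/mol, misses its barrier at B3LYP-D3(BJ)/def2-SVP by 1.2 kcal/mol: within the allowance.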